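Which of the two new bonds has come further at the transition state of this step, and how high is the barrier that has to be crossed? The reaction as drawn is `CC(=O)[C:8](C)=[N+:1]=[N-:3].c1coc([C:4]#[N:6])n1>>CC(=O)[C@:8]1(C)[N:1]=[N:3][N:6]=[C:4]1c1ncco1`. As drawn, from left to right, this step is a 1,3-dipolar cycloaddition of a diazo compound to a nitrile. Partner A is `CC(=O)[C:8](C)=[N+:1]=[N-:3]`, which bears N1, N3 and C8, and partner B is `[N:6]#[C:4]c1ncco1`, which bears C4 and N6.

The answer starts from the structures. In partner A, C8 carries a methyl group and an acetyl group and is doubly bonded to N1, and N1 is doubly bonded to the terminal atom N3. In partner B, C4 is triply bonded to N6 and carries the oxazole ring, attached through the ring carbon that lies between the ring oxygen and the ring nitrogen. Two bonds form: C8-C4 and N3-N6. No bond is drawn as breaking. C8-N1 drops to a single bond. C4-N6, triple in partner B, is drawn double in the product. The product `CC(=O)[C@:8]1(C)[N:1]=[N:3][N:6]=[C:4]1c1ncco1` contains a five-membered ring made of C8, N1, N3, N6 and C4, and C8 ends up with four different substituents.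

Three questions are open. Does an intermediate interrupt the path? How far has each bond come at the transition state? Which partner gives electrons?

On the path itself, the path runs in one stage. At the transition state the reacting atoms form a ring of five atoms, and the acetyl group on C8 is s-trans. The optimised structure has C8-C4 at 2.01 Å and N3-N6 at 2.21 Å at the transition state. The product end of the path has C8-C4 at 1.50 Å at the product end of the path and N3-N6 at 1.44 Å.

To measure progress, a scale for bonds and charges is needed: bond orders are Wiberg bond orders in the IAO basis and charges are IAO charges, at B3LYP-D3(BJ)/def2-SVP. The new bonds appear as C8-C4 with a bond order of 0.44 at the transition state and N3-N6 with a bond order of 0.31. C8-C4 stands at 45% of its change in bond order, and N3-N6 stands at 29% of its change in bond order. This answers the structural half of the opening question: C8-C4 is further along than N3-N6 at the transition state. The other three ring bonds appear as C8-N1 with a bond order of 1.14 at the transition state, C4-N6 with a bond order of 2.37 and N1-N3 with a bond order of 2.35. For the position of the saddle point on the path, the two forming bonds have made 37% of their change in bond order on average, and this is an early transition state.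

Now the direction of electron flow, beginning with the frontier orbitals of the two molecules. The gap from the HOMO of partner A to the LUMO of partner B at B3LYP-D3(BJ)/def2-SVP, 4.4 eV, is smaller than the gap from the HOMO of partner B to the LUMO of partner A at B3LYP-D3(BJ)/def2-SVP, 5.7 eV. The charges at the saddle point speak to the same question: partner A has given up 0.22 e of charge at the transition state, and partner B has taken up 0.22 e of charge at the transition state. The nitrile nitrogen N6 shows a charge of -0.19 e on N6 at the reactant end of the path and a charge of -0.28 e on N6 at the transition state.

That leaves the energy of the step. What follows is free energy (harmonic, 1 M) at ωB97M-V/def2-TZVP on geometries from B3LYP-D3(BJ)/def2-SVP in the gas phase wherever nothing else is named, with each barrier counted from the separated molecules. The calculation arrives at a barrier of 31.3 kcal/mol in free energy (harmonic, 1 M) above the separated molecules at ωB97M-V/def2-TZVP//B3LYP-D3(BJ)/def2-SVP in the gas phase. Where does the step end? It ends with a reaction energy in free energy (harmonic, 1 M) between the separate, relaxed molecules of the two sides at ωB97M-V/def2-TZVP//B3LYP-D3(BJ)/def2-SVP in the gas phase that comes to 1.1 kcal/mol.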